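In the reactant `C=[C:2]=[C:6](N)[C:9](C)(N)[OH:8]` the hydroxyl oxygen O8 sits on C9, a carbon that also carries a methyl group and an amino group. C9 is bonded to C6, which bears a second amino group and is one end of an allene. The middle carbon of that allene is C2, and beyond it lies a terminal methylene end.

What has to happen to reach the product `C=[C:2]([OH:8])/[C:6](N)=[C:9](/C)N`? The oxygen moves across. C9-O8 breaks, and C2-O8 forms. As drawn, C6-C2 drops to a single bond and C6-C9 rises to a double bond. The reacting atoms C2, C6, C9 and O8 form a ring of four atoms at the transition state.

What would one expect from the structures alone? The forecaster reasoned that positive charge growing on C9 as the oxygen leaves would be steadied by the lone pair of the amino nitrogen there. It therefore expected the oxygen to let go of C9 well before any new bonding, and it expected the oxygen to swing over and close on C2 only afterwards. The path would then run in two stages, the breaking and then the making. The forecaster thought that the transition state would be central, since the oxygen would have a long way to travel and the allene would have to bend. The forecaster argued that the help from the amino groups should bring the barrier below that of an unassisted shift of this kind, though a charge-separated motion without a surrounding medium would still cost something.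

Before the path is followed, two conventions. For energies: unless something else is named, an energy here is an electronic energy at B3LYP-D3(BJ)/def2-SVP in the gas phase, and a barrier is counted from the minimum at the reactant end of the path. For bonding, the bond orders are of Wiberg's kind, in the IAO basis and the charges are IAO charges.

Where do the two bonds to oxygen stand on the way up? The things to look at are the distance from O8 to each of its two carbon partners and the energy already spent. In the calculation, 26% into the stretch of the path in which the bonds change, the electronic energy at B3LYP-D3(BJ)/def2-SVP in the gas phase stands at 41.0 kcal/mol above the minimum at the reactant end of the path; C2-O8 is 2.08 Å long (bond order 0.13), C9-O8 is 1.70 Å long (0.72).

Where is the top of the path? The transition state lies at 54% of the stretch of the path in which the bonds change. On its position, the blind forecast that the transition state would be central holds: judged by how far the bond changes have come, the transition state is central.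

How high is that top? The computed path has a 58.8 kcal/mol barrier in electronic energy above the minimum at the reactant end of the path at B3LYP-D3(BJ)/def2-SVP in the gas phase. A single-point energy on the same geometries yields a 61.4 kcal/mol barrier in electronic energy above the minimum at the reactant end of the path at ωB97M-V/def2-TZVP//B3LYP-D3(BJ)/def2-SVP in the gas phase. The blind forecast of 33.0 kcal/mol for the barrier in electronic energy above the minimum at the reactant end of the path at B3LYP-D3(BJ)/def2-SVP in the gas phase lies 25.8 kcal/mol under the calculated value.

Do the two bonds to oxygen change one after the other? Each has a halfway mark on the path: C9-O8 is half changed at 49% of the stretch of the path in which the bonds change, and C2-O8 is half changed at 54% of that stretch. As to the sequence, the blind forecast that C9-O8 would change before C2-O8 along the path stays open: the calculation does not settle it. Concerning the shape of the path, the forecast that the path would run in two stages does not hold: along the path the bonds change in one stage.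

What remains is the product end, where the oxygen is to be looked for at its new carbon and the energy is to be read once again. There, 99% into the stretch of the path in which the bonds change, the electronic energy at B3LYP-D3(BJ)/def2-SVP in the gas phase stands at 28.7 kcal/mol above the minimum at the reactant end of the path; C2-O8 is 1.43 Å long (bond order 0.94), C9-O8 is 2.35 Å long (0.03).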